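`C/[N:4]=[C:9](c1ccncc1)/[CH:1]=[C:7](/C)[O:5][C:2](C)=O`

N4-C2 has to form and O5-C2 has to break in this reaction: `C/[N:4]=[C:9](c1ccncc1)/[CH:1]=[C:7](/C)[O:5][C:2](C)=O>>C[N:4](/[C:9](c1ccncc1)=[CH:1]\[C:7](C)=[O:5])[C:2](C)=O`.

As drawn, from left to right, this step is a 1,5-shift of an acyl group from oxygen to nitrogen.

What is the reactant? It is an imine and an enol ester in one molecule. The atoms N4, C9, C1, C7 and O5 make up an unbranched chain, with N4-C9 and C1-C7 drawn as double bonds. N4 carries a methyl group. C9 carries a pyridine ring, six-membered, joined through the ring carbon opposite the ring nitrogen. C1 carries one hydrogen. C7 carries a methyl group and O5.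

What stands at the migrating end? O5 is bonded to C2, the carbonyl carbon of an acetyl group. C2 carries a methyl group and a carbonyl oxygen of its own. The two ends of the chain, O5 and N4, are the atoms that share C2 in this step: O5 holds it in the reactant, N4 in the product.

What is the product? N4 is now an amide nitrogen, bonded to its methyl group, to C9 and to C2. C7 is now a ketone carbon with O5 as its carbonyl oxygen, and O5 has no bond to C2.

What happens along the chain? N4-C9 drops to a single bond. C9-C1 rises to a double bond. C1-C7 drops to a single bond. C7-O5 rises to a double bond.

The geometries are those optimised in the gas phase, and a solvent model enters by single-point energies on them; every barrier here is an electronic energy at B3LYP-D3(BJ)/def2-SVP; each barrier stands above the reactant at its lowest located minimum.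

This step's barrier is 9.0 kcal/mol in the gas phase and 7.0 kcal/mol in a conductor-like polarizable continuum model of acetonitrile, and the shift is -2.0 kcal/mol.

Looking at all 155 counted steps of this class, the median of the shifts is -1.8 kcal/mol, and -2.9 kcal/mol to -0.5 kcal/mol is the span of eight in ten; this step belongs to those counted and lies within that span.

As for a further step of this class, the barrier in the conductor-like model of acetonitrile is estimated as the one in the gas phase less 1.8 kcal/mol, the margin being 1.3 kcal/mol, the span's greatest distance from the median; the margin tells how well the one medium's barrier can stand in for the other's, nothing on the continuum model's accuracy; at 1.3 kcal/mol the margin is over half of the median's 1.8 kcal/mol: the rule says which way the barrier shifts rather than how far.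

Carried out on this step, the rule gives 9.0 kcal/mol less 1.8 kcal/mol, that is 7.2 kcal/mol, and the calculation in the conductor-like model of acetonitrile has 7.0 kcal/mol, a distance of 0.2 kcal/mol, inside the margin; with nothing taken off the gap would be 2.0 kcal/mol.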